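Two bonds have to be made in `C[C:1](C)=[S+:3][O-:2].C[C:4]#[CH:8]>>C[C:1]1(C)[S:3][O:2][C:4](C)=[CH:8]1`, C1-C8 and O2-C4, and none has to be broken outright. As drawn, from left to right, this step is a 1,3-dipolar cycloaddition of a sulfine (a thiocarbonyl oxide) to an alkyne. The sulfine `C[C:1](C)=[S+:3][O-:2]` carries two methyl groups on C1, which is doubly bonded to S3; S3 bears the formal positive charge, and O2, attached to S3, bears the formal negative charge. The alkyne `[CH:8]#[C:4]C` is propyne: C4 bears a methyl group, and C8, at the other end of the triple bond, bears one hydrogen. The product `C[C:4]1=[CH:8][C:1](C)(C)[S:3][O:2]1` is a neutral five-membered ring that runs through C1, S3, O2, C4 and C8. C1-S3 drops to a single bond, and C8-C4 drops to a double bond. The new bond C1-C8 joins the carbon with two methyl groups to the alkyne carbon with the hydrogen; the new bond O2-C4 joins oxygen to the alkyne carbon with the methyl group. By reaction energy is meant the difference between the separate, relaxed molecules of the two sides; the two levels differ in how the energy is computed, not in the structures: the geometries are those of B3LYP-D3(BJ)/def2-SVP; the energies are electronic, in the gas phase. At B3LYP-D3(BJ)/def2-SVP this step's reaction energy is -59.7 kcal/mol; at B3LYP-D3(BJ)/def2-TZVP it is -42.0 kcal/mol; that is a shift of +17.7 kcal/mol. For this class (679 counted steps), the median shift is +19.0 kcal/mol, with eight of ten between +17.7 kcal/mol and +20.7 kcal/mol; among those counted, this step lies at the lower end of that span. For a further step in this class, the reaction energy at B3LYP-D3(BJ)/def2-TZVP is estimated as the one at B3LYP-D3(BJ)/def2-SVP plus 19.0 kcal/mol, give or take 1.7 kcal/mol (how far that span reaches from its median); the margin tells how well the one level can stand in for the other in this class, not how accurate either is. Applied to this step, the rule turns -59.7 kcal/mol into -40.7 kcal/mol (plus 19.0 kcal/mol); the value computed at B3LYP-D3(BJ)/def2-TZVP is -42.0 kcal/mol, a gap of 1.3 kcal/mol, inside the margin.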